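Question: for the rearrangement `C#[C:3][CH2:5][NH:4][C:1](N)=[O:6]>>C#[C:3][O:6]/[C:1](N)=[NH+:4]\[CH2-:5]`, which bonds change, and how does the computed barrier move when the level of theory is changed?

One bond has to be made and one broken. C3-O6 forms, joining the carbonyl oxygen to the inner alkyne carbon, and C5-C3 breaks, which detaches the methylene carbon from the ethynyl group. In the reactant `C#[C:3][CH2:5][NH:4][C:1](N)=[O:6]` the chain runs from C3 through C5 and N4 to C1, and C1 carries O6 as a double bond and an amino group. In the product `C#[C:3][O:6]/[C:1](N)=[NH+:4]\[CH2-:5]` the ethynyl group sits on O6, C1-O6 drops to a single bond, N4 is drawn with a positive formal charge and a double bond to C1, and C5 remains on N4 as a methylene end with a negative formal charge. The product is thus drawn with separated charges, while the reactant is neutral at every atom. At the saddle point the reacting atoms C3, C5, N4, C1 and O6 form a ring of five atoms.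

What does it cost to carry the ethynyl group from C5 over to O6? An energy needs its convention stated: the level is B3LYP-D3(BJ)/def2-SVP in the gas phase and the energies are given in electronic energy, unless something else is named; a barrier is counted from the minimum at the reactant end of the path. All stationary points come from that one optimisation, and the other levels are single points on them. For the climb itself the calculation gives a barrier in electronic energy above the minimum at the reactant end of the path at B3LYP-D3(BJ)/def2-SVP in the gas phase that comes to 99.3 kcal/mol. Where does the path end? The product minimum lies at an 82.3 kcal/mol reaction energy in electronic energy between the minima at the two ends of the path at B3LYP-D3(BJ)/def2-SVP in the gas phase.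

How does the number respond when the dispersion correction is left out and the basis set is kept? The single points yield a barrier in electronic energy above the minimum at the reactant end of the path at B3LYP/def2-SVP//B3LYP-D3(BJ)/def2-SVP in the gas phase that comes to 100.0 kcal/mol, and in electronic energy in the gas phase, the change from B3LYP-D3(BJ)/def2-SVP to B3LYP/def2-SVP//B3LYP-D3(BJ)/def2-SVP moves the barrier, counted from the minimum at the reactant end of the path, by 0.6 kcal/mol, which counts as about the same. For the two ends of the path the same calculation finds an 82.4 kcal/mol reaction energy in electronic energy between the minima at the two ends of the path at B3LYP/def2-SVP//B3LYP-D3(BJ)/def2-SVP in the gas phase.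

What happens with the remaining level? Here the step comes with a barrier in electronic energy above the minimum at the reactant end of the path at M06-2X/def2-TZVP//B3LYP-D3(BJ)/def2-SVP in the gas phase that comes to 104.1 kcal/mol. Between the end points there is an 85.7 kcal/mol reaction energy in electronic energy between the minima at the two ends of the path at M06-2X/def2-TZVP//B3LYP-D3(BJ)/def2-SVP in the gas phase. As for the shift against the geometry's own level, in electronic energy in the gas phase, the change from B3LYP-D3(BJ)/def2-SVP to M06-2X/def2-TZVP//B3LYP-D3(BJ)/def2-SVP raises the barrier, counted from the minimum at the reactant end of the path, by 4.8 kcal/mol.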